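Note to self, reading off the drawing, `c12sccc1ncnc2Oc1c(F)cc(NC(c2nn(-c3ccc(F)c(Cl)c3)[cH:6][cH:3]c2=O)=O)cc1.[CH3:2]>>c1c(F)c(cc(c1)N1N=C(C(Nc2ccc(c(F)c2)Oc2c3sccc3ncn2)=O)C([CH:3][C@@H:6]1[CH3:2])=O)Cl`: C6 carries one hydrogen and is bonded to the ring nitrogen that bears the chlorofluorophenyl group, and its other ring neighbour is C3. C3 also carries one hydrogen and is bonded to the ring carbonyl carbon. Next to that carbonyl carbon, the following ring carbon bears the amide group.

The change drawn is an attack of a small carbon radical at a ring carbon of a six-membered aromatic ring.

The incoming carbon is C2 of the methyl radical. C6-C2 forms, and no bond breaks. C6-C3 turns into a single bond. In the product C6 holds the methyl group and one hydrogen, and C3 is the radical carbon, with its one hydrogen, beside the ring carbonyl.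

Two distances to look at. How far apart are C6 and C2 at the transition state? And how much of the change in the ring bond shows there?

The saddle point shows C6-C2 measuring 2.16 Å at the transition state, and the product a C6-C2 distance of 1.54 Å at the end of the path. For the ring bond, the computation gives C6-C3 at 1.35 Å in the path's first minimum, a C6-C3 distance of 1.38 Å in the transition state and a C6-C3 distance of 1.48 Å at the path's product end.

Now the energies: the zero is the separated molecules, in gas-phase electronic energy. The source of both energies and geometries is OrbMol v2, a neural network potential. How high is the climb to this transition state? The calculation finds a barrier that comes to 6.9 kcal/mol. And how do the two sides compare? It finds a -17.0 kcal/mol reaction energy between the isolated, relaxed molecules of the two sides. The path was traced from a single initial conformer. The potential imitates ωB97M-V/def2-TZVPD. The energy of the separated reactants was raised by four tenths of a kcal/mol, a shift fitted to DFT on like steps.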